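`C[C:4]1(C)[CH:6]=[C:2](c2ccc(C#N)cc2)[CH:8]=[CH:5][S:9]1>>C[C:4](C)=[CH:6]/[C:2](c1ccc(C#N)cc1)=[CH:8]\[CH:5]=[S:9]`

`C[C:4]1(C)[CH:6]=[C:2](c2ccc(Br)cc2)[CH:8]=[CH:5][S:9]1>>C[C:4](C)=[CH:6]/[C:2](c1ccc(Br)cc1)=[CH:8]\[CH:5]=[S:9]`

The two reactions shown share their class: either one, taken from left to right as drawn, is a six-electron ring opening of a 2H-thiopyran, in which the bond from sulfur to the saturated ring carbon breaks, to an open-chain thiocarbonyl compound with a cis middle double bond.

A single group changes between the two reactions: the substituent on the phenyl ring, a cyano group in the 4-cyanophenyl member and a bromine atom in the 4-bromophenyl member. On the left-hand side of each reaction stands a six-membered ring of five carbon atoms and one sulfur atom. S9 is bonded to C5 and to C4, and C4 carries two methyl groups. The right-hand side is an open chain that ends in C4, with its two methyl groups, at one end and in S9 at the other. Between the two sides, S9-C4 breaks. S9-C5 rises to a double bond, C4-C6 rises to a double bond and C2-C8 rises to a double bond. C6-C2 drops to a single bond and C8-C5 drops to a single bond. The phenyl ring is bonded to C2 on each side, and C2 is an atom whose bonds change. The cyano group of the 4-cyanophenyl member and the bromine atom of the 4-bromophenyl member sit further off, on the para carbon of that phenyl ring, on both sides of each reaction.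

The level B3LYP-D3(BJ)/def2-SVP and the gas phase are common to the four reaction energies; one definition serves both members: right-hand side less left-hand side, taken between the reactant and the product, each at its lowest located minimum; reactants and products keep the structures optimised at B3LYP-D3(BJ)/def2-SVP, where their harmonic frequencies are computed as well; lower means further towards the negative; at 1.0 kcal/mol or less apart, two reaction energies are too close to call; each free energy is that of ideal gases at 1 atm and 298.15 K. The reaction energies in electronic energy are 13.4 kcal/mol (the 4-cyanophenyl member) and 14.5 kcal/mol (the 4-bromophenyl member): the 4-cyanophenyl member is lower in reaction energy by 1.1 kcal/mol. Taken in free energy, the reaction energy is 10.8 kcal/mol in the 4-cyanophenyl member's case and 11.7 kcal/mol in the 4-bromophenyl member's; neither is named as the lower, since 0.9 kcal/mol is too close to call. The difference, the 4-bromophenyl member's reaction energy less the 4-cyanophenyl member's, is what a formal exchange would cost or give: the 4-bromophenyl member's reaction forwards together with the 4-cyanophenyl member's backwards. Between electronic energy and free energy the shifts in reaction energy are -2.6 kcal/mol for the 4-cyanophenyl member, -2.8 kcal/mol for the 4-bromophenyl member: the difference goes from +1.1 kcal/mol to +0.9 kcal/mol, a change of 0.2 kcal/mol. From 205 reactions of this class 222 pairs were formed and counted: the median shift of a reaction energy is 2.8 kcal/mol in size, the median change of a difference 0.3 kcal/mol; eight in ten differences change by 0.6 kcal/mol or less; 181 pairs can be ranked in electronic energy, and in free energy the ranking is unchanged in 171, reversed in none and lost, as too close, in 10; this pair is one of the pairs counted for the class. If a pair is a new one of this class, carry the difference in electronic energy over unchanged; eight times out of ten the difference in free energy lies within 0.6 kcal/mol of that; the ranking is kept in 171 of 181 ranked pairs; for a single reaction energy the median shift is 2.8 kcal/mol: at least twice a difference's 0.3 kcal/mol; the counts compare one setting with the other and give no verdict on the harmonic treatment. Carried over unchanged, this pair's difference would be off by 0.2 kcal/mol, within the 0.6 kcal/mol allowed; the ranking that can be given in electronic energy, with the 4-cyanophenyl member lower, is too close to call in free energy.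

How often such an estimate holds was counted on some computed cases of the class; for further cases it may hold less often.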